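`O=[S:2]1(=O)[CH2:8][C:1](c2cccc(Cl)c2)=[C:6](C(F)(F)F)[CH2:9]1>>O=[S:2]=O.FC(F)(F)[C:6]([C:1](c1cccc(Cl)c1)=[CH2:8])=[CH2:9]`

`O=[S:2]1(=O)[CH2:8][C:1](OC(F)(F)F)=[C:6](C(F)(F)F)[CH2:9]1>>O=[S:2]=O.FC(F)(F)O[C:1](=[CH2:8])[C:6](C(F)(F)F)=[CH2:9]`

One class holds both reactions shown: taken from left to right as drawn, either one is a cheletropic loss of sulfur dioxide from a 3-sulfolene to a diene.

One group is swapped between the two drawings: the 3-chlorophenyl member has a 3-chlorophenyl group on C1, and the trifluoromethoxy member has a trifluoromethoxy group there, bound through its oxygen. On the left of each reaction stands a single molecule, a five-membered ring of one sulfur and four carbons, with two oxygens on the sulfur. Going round the ring from S2, you meet the methylene C8, then C1, then C6 with its trifluoromethyl group, then the methylene C9, which is bonded to S2 again. C1 and C6 share the ring's double bond. On the right stand two molecules, sulfur dioxide and an open-chain diene. In both reactions, C8-S2 and C9-S2 break, and the sulfur ends up bonded to its two oxygens alone. C8-C1 rises to a double bond, and so does C6-C9. C1-C6 drops to a single bond. The methylene carbons C8 and C9 are now the two ends of the diene, with C1 and C6 as its inner carbons. The changed group sits directly on C1, an atom whose bonds change. On the left, it stands next to C8 and two bonds from S2. On the right, it stands on an inner carbon of the diene, next to the methylene end C8.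

Right-hand side less left-hand side, taken between the separate, relaxed molecules of the two sides: that is either member's reaction energy; what is compared throughout is the electronic reaction energy in the gas phase; the structures of reactants and products were optimised once, at B3LYP-D3(BJ)/def2-SVP, and both levels use them; reaction energies are ranked with their signs, the more negative being the lower, and not ranked at 1.0 kcal/mol or less apart.

The 3-chlorophenyl member has a reaction energy of 15.1 kcal/mol at M06-2X/def2-TZVP, the trifluoromethoxy member one of 11.1 kcal/mol: a difference of 4.0 kcal/mol, and the trifluoromethoxy member lies lower.

At ωB97M-V/def2-TZVP the reaction energy of the 3-chlorophenyl member is 16.2 kcal/mol and that of the trifluoromethoxy member 12.8 kcal/mol, so that the trifluoromethoxy member lies 3.4 kcal/mol lower.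

On paper, the trifluoromethoxy member's reaction forwards and the 3-chlorophenyl member's backwards add up to an exchange, whose energy is the trifluoromethoxy member's reaction energy less the 3-chlorophenyl member's.

The shifts from M06-2X/def2-TZVP to ωB97M-V/def2-TZVP are +1.1 kcal/mol (the 3-chlorophenyl member) and +1.7 kcal/mol (the trifluoromethoxy member); the difference was -4.0 kcal/mol and becomes -3.4 kcal/mol: a change of 0.6 kcal/mol.

For this class the count runs over 438 pairs, which draw on 294 reactions: 0.2 kcal/mol is the median size of a difference's change, 0.9 kcal/mol that of a reaction energy's shift; in eight pairs out of ten the change is 0.5 kcal/mol or less; of 333 pairs with a lower member at M06-2X/def2-TZVP, that member is still the lower at ωB97M-V/def2-TZVP in 314, the other one in none, and the call is too close in 19; this pair is one of the pairs counted for the class.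

Looking ahead to the next pair of this class, the difference at ωB97M-V/def2-TZVP can be put equal to the one at M06-2X/def2-TZVP, a rule that is off by 0.5 kcal/mol or less eight times out of ten; in 314 of the 333 ranked pairs the lower member stays the same; single reaction energies are shifted at least twice as much, 0.9 kcal/mol against 0.2 kcal/mol in the median; what is measured is the change of level, not the error of either level.

This pair's own difference changes by 0.6 kcal/mol between the two settings, outside the rule's 0.5 kcal/mol; the trifluoromethoxy member stays the lower member, at M06-2X/def2-TZVP and at ωB97M-V/def2-TZVP.

How often such an estimate holds was counted on some computed cases of the class; for further cases it may hold less often.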